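The forecaster had the drawn structures and the list of bonds that change, and it saw no number from the calculation. The step as drawn: `c1cc(ccc1F)/[C:9](=[NH+:2]/c1n(CCCC)nc(c1C(c1c(cccc1)Cl)=O)C)C.C[c:6]1[cH:8]cc[nH:5]1.c1ccc(OP(Oc2ccccc2)(=O)[O-])cc1>>C(n1c([NH:2][C@:9](C)([C@H:8]2[C:6](C)=[NH+:5]C=C2)c2ccc(F)cc2)c(C(c2ccccc2Cl)=O)c(n1)C)CCC.c1cc(OP(Oc2ccccc2)(=O)[O-])ccc1`. As drawn, the step is an addition of an indole or pyrrole to an iminium ion, with a phosphate beside both.

What do the drawn structures show? In the substrate, N2 carries a hydrogen and the positive charge and is double-bonded to C9, which bears a methyl group and a fluorophenyl ring. In the pyrrole, C8 stands next to C6, the ring carbon with the methyl group, and N5 carries a hydrogen. In the product, C9-C8 is a new bond, N2-C9 is a single bond, and the positive charge sits on N5, which is double-bonded to C6. The diphenyl phosphate is drawn unchanged on both sides.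

How high should the barrier be, and how long C9-C8 at the transition state? The forecaster pictured the phosphate anion holding the iminium through its nitrogen-hydrogen bond, with C8 attacking C9. The forecaster thought that the fluoroaryl ring would stabilise the cation at C9. It reasoned that the electron-poor acylated pyrazole on nitrogen would offset this somewhat. The forecaster expected attack by C8 to be less favourable than attack at the free alpha position. The forecaster argued that the tight ion pair would stabilise the reactants and temper the electrophilicity of the iminium. It reasoned that forming the adduct would dearomatize the pyrrole, so the step should be uphill. The transition state should then be moderately late. The forecaster assumed that the partners would also give up favourable contacts. The forecaster concluded with a figure for the barrier and a figure for the length of C9-C8.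

How high is the barrier? For the energies, barriers count from the path's first minimum, as gas-phase electronic energy, except where stated; at the reactant end the molecules form one complex. OrbMol v2 (a neural network potential) produced both energies and geometries. The calculation finds a 24.5 kcal/mol barrier. The blind guess of 18.0 kcal/mol for the barrier lies 6.5 kcal/mol under the calculated value. The barrier comes from one initial conformer.

How do the two sides compare in energy? This step has a 17.9 kcal/mol reaction energy between the path's two minima, where the products lie together as an ion pair.

How far have the bonds come at the saddle point? The bond orders are of Wiberg's kind, computed with GFN2-xTB. The computed saddle point has C9-C8 with a bond order of 0.48 in the transition structure. Beside it stand N2-C9 with a bond order of 1.22, C8-C6 with a bond order of 1.20 and C6-N5 with a bond order of 1.44.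

And the length of the forming bond? The optimised structures show C9-C8 of length 1.59 Å at the end of the path and C9-C8 at 1.95 Å in the transition structure. The guess of 2.05 Å for C9-C8 is 0.10 Å longer than the calculated value. The potential imitates ωB97M-V/def2-TZVPD. A correction fitted to DFT on similar steps raised the energy of the saddle point by four tenths of a kcal/mol.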